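`[H]/[N:5]=[C:6](/N)[C:3](=O)[NH:8]N`

The forecaster thought at once of a shift of the hydrazide nitrogen N8 across the central carbon C6. The starting material is `[H]/[N:5]=[C:6](/N)[C:3](=O)[NH:8]N` and the product is `N[C:6]([NH:5][NH:8]N)=[C:3]=O`. Reading the two drawings side by side, N8-C3 breaks and N8-N5 forms. C3 keeps its oxygen and ends up doubly bonded to C6, which gives the ketene end of the product. N5 ends up singly bonded to C6 and carries N8 as a new neighbour. The four atoms N8, C3, C6 and N5 make up the ring of the transition state.

The forecaster reasoned that a migration through four centres should be costly. It reasoned that the migrating nitrogen would be only weakly held between a carbon and a nitrogen on its way across. The forecaster judged the new nitrogen-nitrogen bond to be weak next to the amide-type carbon-nitrogen bond given up for it. The product was expected to lie high in energy, so the step should run against the energy gradient. From this the forecaster inferred that the transition state would look like the product, and that it would be late. The old bond was expected to be stretched a long way, and the new bond was expected to be already close to closed. The forecaster held that the amino groups would help only slightly, so the barrier was expected to stay out of easy reach.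

Now to what the calculation gives for the geometry. The saddle point has N8-N5 at 1.80 Å and N8-C3 at 1.60 Å at the transition state. For scale, the calculation gives an N8-C3 distance of 1.37 Å at the reactant end of the path, and for the new bond it gives an N8-N5 distance of 1.41 Å at the product end of the path. How far has each bond come? A word on terms: by bond order is meant the Wiberg bond order in the IAO basis, by charge the IAO charge, at B3LYP-D3(BJ)/def2-SVP. By the calculation, N8-N5 has made 61% of its change in bond order at the transition state, and N8-C3 has made 39% of its change in bond order. In the average, the two forming and breaking bonds have made 50% of their change in bond order on average. According to the calculation, the path runs in one stage.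

Next the energies, with the convention stated once: barriers are counted from the minimum at the reactant end of the path; unless something else is named they are given in electronic energy, in the gas phase, at M06-2X/def2-TZVP//B3LYP-D3(BJ)/def2-SVP. The calculation gives a barrier of 94.2 kcal/mol in electronic energy above the minimum at the reactant end of the path at M06-2X/def2-TZVP//B3LYP-D3(BJ)/def2-SVP in the gas phase. For the step as a whole it gives a reaction energy of 61.6 kcal/mol in electronic energy between the minima at the two ends of the path at M06-2X/def2-TZVP//B3LYP-D3(BJ)/def2-SVP in the gas phase. The other functionals were tried as well: on this one geometry the barrier in electronic energy above the minimum at the reactant end of the path in the gas phase comes to 89.1 kcal/mol at B3LYP-D3(BJ)/def2-SVP, 93.0 kcal/mol at ωB97M-V/def2-TZVP and 94.2 kcal/mol at M06-2X/def2-TZVP.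

That leaves the guesses, one at a time. On the height of the climb, the blind forecast of 62.0 kcal/mol for the barrier in electronic energy above the minimum at the reactant end of the path at M06-2X/def2-TZVP//B3LYP-D3(BJ)/def2-SVP in the gas phase came out 32.2 kcal/mol too low. On the new bond, the blind forecast of 1.75 Å for N8-N5 at the transition state came out 0.05 Å too short, which counts as a hit. On the old bond, the forecast of 1.95 Å for N8-C3 came out 0.35 Å too long. On where the saddle point sits along the way, the blind forecast that the transition state would be late does not hold: the saddle point is central.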